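`Cl[C:3]1=[CH:6][CH:1]=[CH:7]C1.O=C[C:4](F)=[CH2:2]`

Six carbon atoms, C3, C6, C1, C7, C2 and C4, make up the ring of reacting atoms at the saddle point of the addition of `C=C(F)C=O` to `ClC1=CC=CC1`. Four of them come from the chlorinated cyclopentadiene `Cl[C:3]1=[CH:6][CH:1]=[CH:7]C1`, in which C3 carries the chlorine and the chain C3, C6, C1, C7 holds the two ring double bonds in the s-cis arrangement. The other two come from `O=C[C:4](F)=[CH2:2]`, where C4 bears both the fluorine and the aldehyde group and C2 is the methylene end. Read from the drawn structures, two bonds form: C3-C4 is a new bond and C7-C2 is a new bond. Within the diene, C3-C6 drops to a single bond, C1-C7 drops to a single bond, and C6-C1 rises to a double bond. In the alkene, C4-C2 drops to a single bond. The product `O=C[C@@:4]1(F)[CH2:2][C@@H:7]2[CH:1]=[CH:6][C@@:3]1(Cl)C2` is a bicyclic molecule with chlorine at the bridgehead C3 and, next to it, the carbon C4 with fluorine and the aldehyde group. The transition state located for this step has the exo shape.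

The saddle point and the minima on both sides of it were optimised at B3LYP-D3(BJ)/def2-SVP in the gas phase; every other level enters as a single point on those structures. Two questions are open. How high is the barrier at the level of the optimisation? What do the other levels give for the same saddle point?

As a convention, energies are given in electronic energy at B3LYP-D3(BJ)/def2-SVP in the gas phase, unless something else is named, and a barrier is counted from the separated molecules. The calculation gives a barrier in electronic energy above the separated molecules at B3LYP-D3(BJ)/def2-SVP in the gas phase that comes to 5.1 kcal/mol. Next in the series of levels stands a barrier in electronic energy above the separated molecules at M06-2X/6-31G(d)//B3LYP-D3(BJ)/def2-SVP in the gas phase that comes to 8.8 kcal/mol. The third level yields a barrier in electronic energy above the separated molecules at PBE0-D3(BJ)/def2-SVP//B3LYP-D3(BJ)/def2-SVP in the gas phase that comes to 3.1 kcal/mol. Three further levels share one functional name and differ in basis set. With them the computed values are a barrier in electronic energy above the separated molecules at ωB97X-D/def2-SVP//B3LYP-D3(BJ)/def2-SVP in the gas phase that comes to 10.3 kcal/mol, then a barrier in electronic energy above the separated molecules at ωB97X-D/6-311+G(d,p)//B3LYP-D3(BJ)/def2-SVP in the gas phase that comes to 12.1 kcal/mol, and finally a barrier in electronic energy above the separated molecules at ωB97X-D/def2-TZVP//B3LYP-D3(BJ)/def2-SVP in the gas phase that comes to 14.2 kcal/mol.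

The reaction energy is treated in the same order. At the level of the optimisation the step has a reaction energy in electronic energy between the separate, relaxed molecules of the two sides at B3LYP-D3(BJ)/def2-SVP in the gas phase that comes to -29.3 kcal/mol. The single points provide a reaction energy in electronic energy between the separate, relaxed molecules of the two sides at M06-2X/6-31G(d)//B3LYP-D3(BJ)/def2-SVP in the gas phase that comes to -35.7 kcal/mol and a reaction energy in electronic energy between the separate, relaxed molecules of the two sides at PBE0-D3(BJ)/def2-SVP//B3LYP-D3(BJ)/def2-SVP in the gas phase that comes to -38.5 kcal/mol. The remaining three levels provide a reaction energy in electronic energy between the separate, relaxed molecules of the two sides at ωB97X-D/def2-SVP//B3LYP-D3(BJ)/def2-SVP in the gas phase that comes to -35.3 kcal/mol, a reaction energy in electronic energy between the separate, relaxed molecules of the two sides at ωB97X-D/6-311+G(d,p)//B3LYP-D3(BJ)/def2-SVP in the gas phase that comes to -31.9 kcal/mol and a reaction energy in electronic energy between the separate, relaxed molecules of the two sides at ωB97X-D/def2-TZVP//B3LYP-D3(BJ)/def2-SVP in the gas phase that comes to -28.7 kcal/mol.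

How far does each barrier stand from that of the geometry's own level? In electronic energy in the gas phase, the change from B3LYP-D3(BJ)/def2-SVP to M06-2X/6-31G(d)//B3LYP-D3(BJ)/def2-SVP raises the barrier, counted from the separated molecules, by 3.7 kcal/mol. In electronic energy in the gas phase, the change from B3LYP-D3(BJ)/def2-SVP to PBE0-D3(BJ)/def2-SVP//B3LYP-D3(BJ)/def2-SVP lowers the barrier, counted from the separated molecules, by 2.1 kcal/mol. In electronic energy in the gas phase, the change from B3LYP-D3(BJ)/def2-SVP to ωB97X-D/def2-SVP//B3LYP-D3(BJ)/def2-SVP raises the barrier, counted from the separated molecules, by 5.2 kcal/mol. In electronic energy in the gas phase, the change from B3LYP-D3(BJ)/def2-SVP to ωB97X-D/6-311+G(d,p)//B3LYP-D3(BJ)/def2-SVP raises the barrier, counted from the separated molecules, by 6.9 kcal/mol. In electronic energy in the gas phase, the change from B3LYP-D3(BJ)/def2-SVP to ωB97X-D/def2-TZVP//B3LYP-D3(BJ)/def2-SVP raises the barrier, counted from the separated molecules, by 9.1 kcal/mol.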